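Student: What happens along the path of `Fc1cccc([N:1]=[N+:7]=[N-:4])c1.C[C:8]#[C:2]C(F)(F)F>>C[c:8]1[n:4][n:7][n:1](-c2cccc(F)c2)[c:2]1C(F)(F)F`, from the two partners to the ring?

Tutor: Two bonds have to form, N1-C2 and N4-C8, and no bond has to break outright. Let us read the labels off the structures with care. In the azide `Fc1cccc([N:1]=[N+:7]=[N-:4])c1`, N1 carries the fluorophenyl ring, N7 is the central nitrogen with the formal plus charge, and N4 is the terminal nitrogen with the formal minus charge. In the alkyne `C[C:8]#[C:2]C(F)(F)F`, C2 carries the trifluoromethyl group, C8 carries the methyl group, and a triple bond joins the two carbons. So N1 ends up bonded to the carbon bearing the trifluoromethyl group, and N4 ends up bonded to the carbon bearing the methyl group.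

The product as drawn holds a five-membered ring, with two carbons and three nitrogens in it. Going round it from C8, you meet N4, N7, N1 and C2, and C2 is joined back to C8. N7 forms no new bond; it stays between N1 and N4. The fluorophenyl ring stays on N1, and both carbon substituents stay where they were. The step drawn here, read from left to right, is a 1,3-dipolar cycloaddition of an azide to an alkyne.

We need two conventions for the walk along the path. The bond orders are of Wiberg's kind, in the IAO basis and the charges are IAO charges. The setting, unless another is named: electronic energy, B3LYP-D3(BJ)/def2-SVP, the gas phase, with a barrier measured from the complex of the two partners.

Now let us take it one point at a time. How far apart do N1 and C2 stand, and N4 and C8, near the start of the stretch? At 3% of the stretch of the path in which the bonds change, the electronic energy at B3LYP-D3(BJ)/def2-SVP in the gas phase is 12.4 kcal/mol above the complex of the two partners, with N1-C2 at 2.44 Å (bond order 0.08), N4-C8 at 2.51 Å (0.07).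

Where does the transition state lie? The transition state comes at 31% of the stretch of the path in which the bonds change. How high is the climb to it? The climb comes out as an 18.6 kcal/mol barrier at B3LYP-D3(BJ)/def2-SVP in the gas phase, in electronic energy, above the complex of the two partners. Beside it stands a 22.5 kcal/mol barrier at ωB97M-V/def2-TZVP//B3LYP-D3(BJ)/def2-SVP in the gas phase, in electronic energy, above the complex of the two partners.

How far have the bond changes come at that saddle point? Judged by how far the bond changes have come at the transition state, 23% on average (under 40% early, over 60% late), the transition state is early; the per cent of the stretch says where it lies on the way, which is another measure. The path has a single stage.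

Next, look again at N1-C2 and N4-C8. At 52% of the stretch of the path in which the bonds change, the electronic energy at B3LYP-D3(BJ)/def2-SVP in the gas phase is 11.6 kcal/mol above the complex of the two partners, with N1-C2 at 2.02 Å (bond order 0.52), N4-C8 at 1.83 Å (0.66).

The path goes on beyond the point at 52% of that stretch: the energy there is still 75.3 kcal/mol above the minimum at the product end of the path. The calculation gives a -63.7 kcal/mol reaction energy at B3LYP-D3(BJ)/def2-SVP in the gas phase, in electronic energy, between the minima at the two ends of the path.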